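How far along its path does the saddle point of this step lie, and does the step go with the others of its class?

Let us take that slowly and from the structures. We begin at the reactant end of the path, before any bond has started to change. The step as drawn is `C[C@H:9]1[CH:7]=[C:6](c2ccc(F)cc2)[CH2:8][S:5]1(=O)=O>>C/[CH:9]=[CH:7]/[C:6](c1ccc(F)cc1)=[CH2:8].O=[S:5]=O`. The step drawn here, read from left to right, is a cheletropic loss of sulfur dioxide from a 3-sulfolene to a diene.

Look at the reactant. It holds one five-membered ring, made of S5, C9, C7, C6 and C8. The sulfur S5 carries two oxygens, each drawn with a double bond, and it is joined to two carbons of the ring, C9 and C8. Now walk round the ring from there. C9 is a stereocentre as drawn: it bears a methyl group and one hydrogen. Its neighbour C7 bears one hydrogen and is joined to C6 by the double bond of the ring. C6 bears the para-fluorophenyl group, so that group stands directly on a reacting atom. C8 is a methylene carbon, with two hydrogens, and it links C6 to S5. The two carbons on sulfur therefore differ as drawn: C9 carries the methyl group, and C8 carries hydrogens alone.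

Now the bonds. Two bonds break, C9-S5 and C8-S5, and both of them belong to the same sulfur. No new bond forms between atoms that start apart. Three carbon-carbon bonds of the chain change their order in the same step: C9-C7 rises to a double bond, C6-C8 rises to a double bond, and C7-C6 drops to a single bond.

At the product end the ring is gone and there are two molecules. One is the diene, a chain of four carbons running C9, C7, C6, C8. Its end C9 keeps the methyl group, its inner carbon C6 keeps the para-fluorophenyl group, its inner carbon C7 keeps its hydrogen, and its other end C8 is a methylene end. The other molecule is sulfur dioxide, which holds S5 and the two oxygens it carried in the ring.

Counted from the minimum at the reactant end of the path, the energies are electronic, at B3LYP-D3(BJ)/def2-SVP in the gas phase; how far a bond has come is measured by the share made of its change in Wiberg bond order from end to end of the path. 19.5 kcal/mol up to the saddle point, +1.0 kcal/mol from end to end of the path. The saddle point has C9-S5 at 2.46 Å (bond order 0.27) and C8-S5 at 2.12 Å (bond order 0.47). At the saddle point the two breaking bonds have come 52% of their way on the mean; its class, 408 steps computed alike, has a median of 54%, with eight of ten from 50% to 58%: this step lies inside that span. Up to a reaction energy of +1.1 kcal/mol, their median, these steps make up the half with the lower reaction energies, with saddle points at a median of 54%; the other half at 55%: within a point of each other: in this class the two halves do not part; this step is of the half with the lower reaction energies. Its class beside two others computed alike, in the order of their median reaction energies; each gives that median and the median of how far the bonds have come at the saddle points: a 1,3-dipolar cycloaddition of an azomethine imine to an alkyne, 57 steps: -58.7 kcal/mol, 24%; a 1,3-dipolar cycloaddition of an azimine to an alkene, 45 steps: -26.9 kcal/mol, 39%; this step's class, 408 steps: +1.1 kcal/mol, 54%. In this step's class the bonds have come within 4 points of the class's median in eight of ten or more of the steps: so much to allow for on a next step of the class. With the geometries unchanged, a better level, ωB97M-V/def2-TZVP, gives this step a barrier of 32.2 kcal/mol and a reaction energy of +13.4 kcal/mol. At ωB97M-V/def2-TZVP the median reaction energy for this step's class would be about +14 kcal/mol in place of +1.1 kcal/mol.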